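Start from the drawing: `Br/[CH:4]=[CH:6]/[CH:9]=[CH2:1].O=[N+]([O-])[C:7]#[C:5]C(F)(F)F>>O=[N+]([O-])[C:7]1=[C:5](C(F)(F)F)[CH2:1][CH:9]=[CH:6][C@H:4]1Br`. Two bonds form, C1-C5 and C4-C7, and a ring of six atoms closes. What sits on the reacting atoms? C1 is a bare methylene end, and C5 carries the trifluoromethyl group. C7 carries the nitro group, and C4 carries the bromine. Now replace that bromine with a methyl group, which gives the diene `C=C/C=C/C`, and leave the alkyne alone. Where have you made the change? On an atom that gains a bond, right at the reacting centre.

What would you guess from the structures alone? The forecaster reasoned that this alkyne would pull electrons out of the diene, and that positive character would gather at C4. It expected a methyl group to help on both counts. Bromine's lone pairs might give some electrons back, but the forecaster expected bromine to leave the diene a weaker donor than methyl. Repulsion between bromine and the nitro group on C7 should add to that. The forecaster expected the methyl member to have the lower barrier and guessed a figure for the gap.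

The setting, unless another is named: electronic energy, ωB97M-V/def2-TZVP//B3LYP-D3(BJ)/def2-SVP, the gas phase, with a barrier measured from the separated molecules. The blind forecast that the methyl member would have the lower barrier holds: the barrier in electronic energy above the separated molecules at ωB97M-V/def2-TZVP//B3LYP-D3(BJ)/def2-SVP in the gas phase for the methyl member, 6.7 kcal/mol, is lower than that for the bromo member, 9.7 kcal/mol. As for the size of the gap, the blind forecast of 2.0 kcal/mol for the gap by which the methyl member would lie below the other, both barriers taken in electronic energy above the separated molecules at ωB97M-V/def2-TZVP//B3LYP-D3(BJ)/def2-SVP in the gas phase, came out 1.0 kcal/mol too small, which counts as a hit. What does the swap do to the barrier, then? The barrier in electronic energy above the separated molecules at ωB97M-V/def2-TZVP//B3LYP-D3(BJ)/def2-SVP in the gas phase of the bromo member lies 3.0 kcal/mol above that of the methyl member.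

Now you look at the two transition states. The group stands on C4. The bond to ask about next is C4-C7. C4-C7 at the transition state of the bromo member, 2.62 Å, is shorter than that bond at the transition state of the methyl member, 2.66 Å. And the other new bond, C1-C5? The bond orders are of Wiberg's kind, in the IAO basis, at B3LYP-D3(BJ)/def2-SVP. The two members are about the same in the C1-C5 distance, the mean share of their change in bond order that the two forming bonds have made and the synchronicity, all at the transition state. Now compare the two new bonds inside each member. C1-C5 at the transition state of the bromo member, 2.21 Å, is shorter than C4-C7, 2.62 Å. C4-C7 at the transition state of the methyl member, 2.66 Å, is longer than C1-C5, 2.23 Å. How far along the path do these structures stand? The transition state is early in both members.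

Where does the step end? The reaction energy in electronic energy between the separate, relaxed molecules of the two sides at ωB97M-V/def2-TZVP//B3LYP-D3(BJ)/def2-SVP in the gas phase for the methyl member, -85.5 kcal/mol, and that for the bromo member, -85.0 kcal/mol, are about the same. Finally, you can see the same pair at the level of the geometries: the barrier in electronic energy above the separated molecules at B3LYP-D3(BJ)/def2-SVP in the gas phase for the methyl member, -0.1 kcal/mol, is lower than that for the bromo member, 3.3 kcal/mol.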